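Trust a drawing for what it draws and for nothing beyond that. Take `O=C1CC[N+:1](=[CH2:9])[N-:7]1`. It is a five-membered ring with a carbonyl group. C9 is a methylene end, drawn with a double bond to N1, and N1 carries the formal positive charge. N1 is bonded to N7, which carries the formal negative charge and sits next to the carbonyl carbon. Now take `CN(C)[CH:3]=[CH2:4]`. C3 bears the dimethylamino group, and C4 is an unsubstituted methylene end, joined to C3 by a double bond.

The drawn result is `CN(C)[C@@H:3]1[CH2:9][N:1]2CCC(=O)[N:7]2[CH2:4]1`. N1 and N7 are drawn neutral there. Two bonds form, C9-C3 and N7-C4. C9-N1 drops to a single bond. C3-C4 drops to a single bond. A new ring closes through C3, C9, N1, N7 and C4, and the dimethylamino group stays on C3, now bonded to C9 as well. As drawn, from left to right, this step is a 1,3-dipolar cycloaddition of an azomethine imine to an alkene.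

Distances and energies are for the calculation to say, and a sceptic wants its terms stated. The terms are these: what follows is electronic energy at B3LYP-D3(BJ)/def2-SVP in the gas phase, with each barrier counted from the complex of the two partners, wherever nothing else is named. Likewise, by bond order is meant the Wiberg bond order in the IAO basis, by charge the IAO charge. The transition state on this path has the exo shape.

Begin with the atoms that must meet: how far apart do C9 and C3 stand, and N7 and C4, near the start of the stretch in which these bonds change? 1% into the stretch of the path in which the bonds change, the electronic energy at B3LYP-D3(BJ)/def2-SVP in the gas phase stands at 9.7 kcal/mol above the complex of the two partners; C9-C3 is 2.73 Å long (bond order 0.05), N7-C4 is 2.61 Å long (0.05).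

Where does the transition state lie? The transition state is reached at 49% of the stretch of the path in which the bonds change. And measured by the bond changes themselves, how far has it come? Judged by how far the bond changes have come at the transition state, 41% on average (under 40% early, over 60% late), the transition state is central; the per cent of the stretch says where it lies on the way, which is another measure. Along the path the bonds change in one stage.

How high is that transition state, and does one functional alone have to be believed? The calculation puts it at a 22.7 kcal/mol barrier above the complex of the two partners, in electronic energy at B3LYP-D3(BJ)/def2-SVP in the gas phase. Beside that stands a 24.5 kcal/mol barrier above the complex of the two partners, in electronic energy at ωB97M-V/def2-TZVP//B3LYP-D3(BJ)/def2-SVP in the gas phase.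

Now back to C9-C3 and N7-C4, near the close of the stretch: how long are they, and what bond order does each carry? 96% into the stretch of the path in which the bonds change, the electronic energy at B3LYP-D3(BJ)/def2-SVP in the gas phase stands at 9.0 kcal/mol below the complex of the two partners; C9-C3 is 1.60 Å long (bond order 0.93), N7-C4 is 1.59 Å long (0.90). From the point at 96% of that stretch the energy has 15.1 kcal/mol yet to fall to the minimum at the product end of the path. The step comes out at a reaction energy of -24.1 kcal/mol between the minima at the two ends of the path, in electronic energy at B3LYP-D3(BJ)/def2-SVP in the gas phase.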